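What has to change in `C/[N:9]=[N+:6](\C)[N-:2]C(=O)C(F)(F)F.C[Se][CH:1]=[CH2:4]>>C[Se][C@H:1]1[N:9](C)[N:6](C)[N:2](C(=O)C(F)(F)F)[CH2:4]1`, and how far along its path does the saddle point of this step lie?

Let us begin with the bonds, read straight off the drawing. Two new bonds have to be made: N9-C1 forms and N2-C4 forms. Two bonds are drawn double on the left and single on the right: N9-N6 drops to a single bond, and C1-C4 drops to a single bond. As drawn, nothing has to be broken outright.

As drawn, from left to right, this step is a 1,3-dipolar cycloaddition of an azimine to an alkene.

Now take the molecules one at a time. The azimine is `C/[N:9]=[N+:6](\C)[N-:2]C(=O)C(F)(F)F`. Its reacting part is a chain of three nitrogens: N9, N6 and N2, in that order. N9 carries a methyl group and is joined to N6 by a double bond. N6, the middle nitrogen of the chain, carries a second methyl group and the formal positive charge. N2 carries the formal negative charge and bears an acyl group, a carbonyl carbon with a trifluoromethyl group on it. The two ends of the chain therefore differ: one has a methyl group, the other a carbonyl group.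

The alkene is `C[Se][CH:1]=[CH2:4]`. C1 bears a hydrogen and a selenium atom, and that selenium carries a methyl group. C4 is the methylene end. The two alkene carbons differ as well.

The drawing pairs these ends in one particular way. The methyl-bearing end of the chain, N9, goes to the selenium-bearing carbon, C1. The acylated end, N2, goes to the methylene carbon, C4.

The product is `C[Se][C@H:1]1[N:9](C)[N:6](C)[N:2](C(=O)C(F)(F)F)[CH2:4]1`. Its ring has five atoms, running C1, N9, N6, N2, C4 and back to C1. Every group stays where it was: a methyl group on N9, a methyl group on N6, the acyl group on N2, and the selenium with its methyl group on C1. The formal charges of the azimine are gone, since each of the three nitrogens now has three single bonds and stands neutral. C1 has four different groups around it, and the product is drawn with one configuration at that carbon.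

The transition state of this step has the endo shape.

Energies are electronic, at B3LYP-D3(BJ)/def2-SVP in the gas phase, counted from the complex of the two partners; how far a bond has come means the share made of its change in Wiberg bond order between the path's two ends.

16.1 kcal/mol up to the saddle point, -26.7 kcal/mol from end to end of the path.

At the saddle point N9-C1 measures 2.14 Å (bond order 0.40) and N2-C4 measures 2.01 Å (bond order 0.44).

At the saddle point the two forming bonds have come 41% of their way on the mean; its class, 45 steps computed alike, has a median of 39%, with eight of ten from 35% to 41%: this step lies at the upper edge of that span, within a point of its end.

These steps split at their median reaction energy, -26.9 kcal/mol: the more downhill half has its saddle points at a median of 38%, the other half at 40%: in this class the bonds have come less far at the saddle points of the more downhill steps; this step is of the less downhill half.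

Three classes computed alike, in the order of their median reaction energies, each with that median and with the median of how far the bonds have come at its saddle points: a 1,3-dipolar cycloaddition of a nitrile sulfide to an alkyne, 205 steps: -75.4 kcal/mol, 18%; this step's class, 45 steps: -26.9 kcal/mol, 39%; a 1,5-shift of an acyl group between the two oxygens of an enol ester of a 1,3-dicarbonyl compound, 73 steps: +0.3 kcal/mol, 50%.

A next step of this step's class has 4 points to allow for around the class's median: eight of ten or more of its steps keep within that; less far the more downhill that next step is.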